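`CS[C:8](=[S:9])[O:1][C@H:5](C=O)[CH2:7]C(F)(F)F`

What does exchanging the group on C7 do to the barrier and the transition state of this elimination?

In both reactants C5 carries an aldehyde group and the oxygen O1, and O1 is bonded to C8, which also bears the thiocarbonyl sulfur S9 and a methylthio group. The neighbouring carbon C7 carries H7 and the group that varies: trifluoromethyl in `CSC(=S)O[C@H](C=O)CC(F)(F)F`, ethyl in `CCC[C@@H](C=O)OC(=S)SC`. The trifluoromethyl member reacts as `CS[C:8](=[S:9])[O:1][C@H:5](C=O)[CH2:7]C(F)(F)F>>CS[C:8]([SH:9])=[O:1].O=C/[CH:5]=[CH:7]/C(F)(F)F`. H7-S9 forms, H7-C7 breaks and C5-O1 breaks; C7-C5 and O1-C8 each rise to a double bond, and C8-S9 drops to a single bond. The ethyl member changes the same bonds, and at the transition state the reacting atoms form a ring of six atoms. The changed group stands directly on C7, an atom that loses a bond.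

The forecaster pictured a polarized ring with partial positive charge on C5. It reasoned that the trifluoromethyl group would make H7 easier to remove. It reasoned that this group would destabilize the charge on C5 and withdraw density from the forming double bond. The forecaster expected the ethyl group to support that charge and to stabilize the growing alkene. The forecaster judged that the destabilizing effects would outweigh the help with H7, and that the ethyl member would have the lower barrier. The forecaster guessed a size for that gap.

Unless the sentence names something else, read every energy as electronic energy at ωB97M-V/def2-TZVP on geometries from B3LYP-D3(BJ)/def2-SVP in the gas phase and every barrier as measured from the reactant at its lowest located minimum. The blind forecast that the ethyl member would have the lower barrier holds: the barrier in electronic energy above the reactant at its lowest located minimum at ωB97M-V/def2-TZVP//B3LYP-D3(BJ)/def2-SVP in the gas phase for the ethyl member, 42.9 kcal/mol, is lower than that for the trifluoromethyl member, 45.8 kcal/mol. As for the size of the gap, the blind forecast of 2.0 kcal/mol for the gap by which the ethyl member would lie below the other, both barriers taken in electronic energy above the reactant at its lowest located minimum at ωB97M-V/def2-TZVP//B3LYP-D3(BJ)/def2-SVP in the gas phase, came out 0.9 kcal/mol too small, which counts as a hit. Written as a single difference, the barrier in electronic energy above the reactant at its lowest located minimum at ωB97M-V/def2-TZVP//B3LYP-D3(BJ)/def2-SVP in the gas phase of the trifluoromethyl member lies 2.9 kcal/mol above that of the ethyl member.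

What differs at the transition state? Bond orders are Wiberg bond orders in the IAO basis and charges are IAO charges, at B3LYP-D3(BJ)/def2-SVP. The changed group stands on C7, and the bond to ask about now is H7-C7. In the calculation, H7-C7 at the transition state of the trifluoromethyl member, 1.24 Å, is longer than that bond at the transition state of the ethyl member, 1.20 Å. The hydrogen's partner on the other side is S9: H7-S9 at the transition state of the ethyl member, 1.89 Å, is longer than that bond at the transition state of the trifluoromethyl member, 1.79 Å. The charges on these two heavy atoms come next. On the carbon, the charge on C7 at the transition state of the trifluoromethyl member, -0.30 e, is more negative than that at the transition state of the ethyl member, -0.24 e; on the sulfur, the charge on S9 at the transition state of the ethyl member, -0.15 e, is more negative than that at the transition state of the trifluoromethyl member, -0.11 e. Next comes C5-O1 with the charges around it: the two members are about the same in the C5-O1 distance, the charge on H7, the charge on C5 and the charge on O1, all at the transition state.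

How evenly do the bonds change within each member? C5-O1 is further along than H7-S9 at the transition state of the ethyl member, and at the transition state of the ethyl member, H7-C7 is less advanced than C5-O1. In the trifluoromethyl member, H7-C7 and H7-S9 are about equally far along at the transition state of the trifluoromethyl member, and at the transition state of the trifluoromethyl member, C5-O1 is further along than H7-C7. Seen along the whole path, the transition state is central in both members. The path ends at the separate products, and the reaction energy in electronic energy between the separate, relaxed molecules of the two sides at ωB97M-V/def2-TZVP//B3LYP-D3(BJ)/def2-SVP in the gas phase for the ethyl member, 6.4 kcal/mol, is lower than that for the trifluoromethyl member, 12.4 kcal/mol.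

Does the H7-S9 distance at the transition state go along with the barrier here?

In this pair the lower barrier in electronic energy above the reactant at its lowest located minimum at ωB97M-V/def2-TZVP//B3LYP-D3(BJ)/def2-SVP in the gas phase goes with the longer H7-S9 distance at the transition state.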